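Three bonds are at stake in `COc1ccc([C:6]2([C:4](=[O:9])[N-:2][Br:3])CCC2)cc1>>COc1ccc([C:6]2([N:2]=[C:4]=[O:9])CCC2)cc1.[Br-:3]`: C6-N2 forms, while C6-C4 and N2-Br3 break. As drawn, from left to right, this step is a Hofmann rearrangement of an N-haloamide anion to an isocyanate and a halide ion. The reactant holds a four-membered carbon ring. C6 belongs to that ring and also carries the benzene ring with its methoxy group. C4 is the carbonyl carbon, bonded to O9 and N2, and N2 bears the formal negative charge and holds Br3. What has to be known? Does Br3 leave on its own, with C6 moving to N2 only afterwards, or do the changes share a single passage over one saddle point? And how far has each bond gone at that saddle point?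

Where do the two breaking bonds begin? The reactant has C6-C4 at 1.56 Å at the reactant end of the path and N2-Br3 at 1.96 Å. The optimised saddle point shows lengths of 2.24 Å for C6-N2 and 1.81 Å for C6-C4 and 2.50 Å for N2-Br3 at the transition state, and the new bond finishes as C6-N2 at 1.46 Å at the product end of the path. How far has each bond travelled in terms of bonding? Bond orders are Wiberg bond orders in the IAO basis and charges are IAO charges, at B3LYP-D3(BJ)/ma-def2-SVP (with p functions on hydrogen). N2-Br3 has made 61% of its change in bond order at the transition state, C6-C4 has made 42% of its change in bond order, and C6-N2 has made 18% of its change in bond order. What of the sequence? Along the path N2-Br3 changes before C6-N2, and along the path C6-N2 lags behind C6-C4.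

Which atom is taking up the negative charge? The reactant has Br3 with a charge of -0.11 e at the reactant end of the path and N2 with a charge of -0.57 e, and the saddle point has Br3 with a charge of -0.66 e at the transition state and N2 with a charge of -0.39 e. So what of the two alternatives, and where between the ends does the saddle point lie? Along the path the bonds change in one stage, and this is a central transition state.

That leaves the energy. Unless something else is named, an energy here is an electronic energy at ωB97X-D/def2-TZVP on geometries from B3LYP-D3(BJ)/ma-def2-SVP (with p functions on hydrogen) in a conductor-like polarizable continuum model of water and a barrier is counted from the minimum at the reactant end of the path; the geometries were optimised in that medium too. How high is the pass? The calculation gives a barrier of 17.7 kcal/mol in electronic energy above the minimum at the reactant end of the path at ωB97X-D/def2-TZVP//B3LYP-D3(BJ)/ma-def2-SVP (with p functions on hydrogen) in a conductor-like polarizable continuum model of water. Where does the step end? The computed path closes with a reaction energy of -45.0 kcal/mol in electronic energy between the minima at the two ends of the path at ωB97X-D/def2-TZVP//B3LYP-D3(BJ)/ma-def2-SVP (with p functions on hydrogen) in a conductor-like polarizable continuum model of water.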